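Bonds to make and break: in `CC[N:9](/[CH:5]=[N:8]/C(F)(F)F)[C:7](C)=O>>CC/[N:9]=[CH:5]/[N:8](C(F)(F)F)[C:7](C)=O`, C7-N8 forms and C7-N9 breaks, and the acetyl group ends up on N8. Alongside that, N9-C5 rises to a double bond and C5-N8 drops to a single bond. N8 and N9 are both joined to C5, so C7 moves between two nitrogens that share one carbon.

The second member is `CC[N:9](/[CH:5]=[N:8]/CC#N)[C:7](C)=O>>CC/[N:9]=[CH:5]/[N:8](CC#N)[C:7](C)=O`, with the same labels. One thing is changed: the trifluoromethyl group on N8 becomes a cyanomethyl group. The varied group stands directly on N8, an atom that gains a bond in this step. Open questions for these notes: what does the swap do to the barrier? How long are the two bonds to C7 at each transition state? What charge sits on N8 there? Where does each step end?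

Frame for the energies: here the level is ωB97M-V/def2-TZVP//B3LYP-D3(BJ)/def2-SVP in the gas phase, energies are told in electronic energy and a barrier is measured from the reactant at its lowest located minimum, save where something else is named. Now the swap itself: from the trifluoromethyl member to the cyanomethyl member the barrier in electronic energy above the reactant at its lowest located minimum at ωB97M-V/def2-TZVP//B3LYP-D3(BJ)/def2-SVP in the gas phase goes down by 1.2 kcal/mol, from 43.9 kcal/mol to 42.7 kcal/mol.

On to the transition states, one bond at a time. The varied group sits on N8. The bond to ask about next is C7-N8, the one that forms. How long is it in each member? C7-N8 at the transition state of the cyanomethyl member, 1.78 Å, is shorter than that bond at the transition state of the trifluoromethyl member, 1.85 Å. Then C7-N9, the bond that breaks, on the nitrogen that carries the ethyl group. C7-N9 at the transition state of the trifluoromethyl member, 1.91 Å, is longer than that bond at the transition state of the cyanomethyl member, 1.82 Å. Reading each member on its own, C7-N8 at the transition state of the trifluoromethyl member, 1.85 Å, is shorter than C7-N9, 1.91 Å, and C7-N9 at the transition state of the cyanomethyl member, 1.82 Å, is longer than C7-N8, 1.78 Å. Along the path, the transition state is central in both members.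

Now the charges, where the bond orders are of Wiberg's kind, in the IAO basis and the charges are IAO charges, at B3LYP-D3(BJ)/def2-SVP. Back on N8, the atom with the varied group, the charge on N8 at the transition state of the trifluoromethyl member, -0.35 e, is more negative than that at the transition state of the cyanomethyl member, -0.27 e. For the other reacting atoms, the two members are about the same in the charge on C7 and the charge on N9, all at the transition state.

The far end of the step is the product, with the acetyl group and the varied group both on N8. The reaction energy in electronic energy between the reactant and the product, each at its lowest located minimum at ωB97M-V/def2-TZVP//B3LYP-D3(BJ)/def2-SVP in the gas phase for the cyanomethyl member, 1.7 kcal/mol, is lower than that for the trifluoromethyl member, 15.6 kcal/mol. One further look at the barrier: the barrier in electronic energy above the reactant at its lowest located minimum at B3LYP-D3(BJ)/def2-SVP in the gas phase for the trifluoromethyl member, 41.9 kcal/mol, and that for the cyanomethyl member, 41.0 kcal/mol, are about the same.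

Does the C7-N9 distance at the transition state go along with the barrier here?

In this pair the lower barrier in electronic energy above the reactant at its lowest located minimum at ωB97M-V/def2-TZVP//B3LYP-D3(BJ)/def2-SVP in the gas phase goes with the shorter C7-N9 distance at the transition state.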